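Look at the ring as drawn, `O=c1o[cH:4][cH:6][c:1](-c2ccccc2)[cH:3]1`, and you will find three things around the atoms that matter. C3 stands next to the carbonyl carbon, C4 is bonded to the ring oxygen, and the phenyl group sits on C1, with C3 on one side of it and C6 on the other. Now take its partner, `C[C:5]#[CH:7]`. The triple bond joins C5 and C7: C5 carries a methyl group and C7 carries a hydrogen.

What happens when the two molecules meet? Here is the reaction as drawn for the methyl member: `O=c1o[cH:4][cH:6][c:1](-c2ccccc2)[cH:3]1.C[C:5]#[CH:7]>>C[C:5]1=[CH:7][C@H:4]2OC(=O)[C@@H:3]1[C:1](c1ccccc1)=[CH:6]2`. Two new bonds form, C3-C5 and C4-C7. The ring oxygen and the carbonyl group stay in the product, and the phenyl group stays on C1.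

Now make the one change. Put `[CH:7]#[C:5]C(F)(F)F` in place of `[CH:7]#[C:5]C`, and leave the ring as it is. The trifluoromethyl group takes the place of the methyl group on C5. That puts the change directly on an atom that gains a bond. What does this do to the barrier? And what differs between the two transition states, bond by bond and atom by atom?

Take the energies to begin with. For everything that comes, the level is ωB97M-V/def2-TZVP//B3LYP-D3(BJ)/def2-SVP in the gas phase and the energies are given in electronic energy, unless something else is named; a barrier is counted from the separated molecules. Going from the trifluoromethyl member to the methyl member raises the barrier in electronic energy above the separated molecules at ωB97M-V/def2-TZVP//B3LYP-D3(BJ)/def2-SVP in the gas phase by 3.8 kcal/mol, from 19.8 kcal/mol to 23.6 kcal/mol. Beside that pair of barriers stands a second pair: the barrier in electronic energy above the separated molecules at B3LYP-D3(BJ)/def2-SVP in the gas phase for the methyl member, 19.5 kcal/mol, is higher than that for the trifluoromethyl member, 15.1 kcal/mol.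

Now open the two transition states, and fix your terms as you do: by bond order is meant the Wiberg bond order in the IAO basis, by charge the IAO charge, at B3LYP-D3(BJ)/def2-SVP. Where on the path do they stand? The transition state is early in both members. The group stands on C5. The bond to ask about is therefore the new one at C5, with the new bond at C7 as its counterpart. How do C3-C5 and C4-C7 compare in the trifluoromethyl member? C3-C5 and C4-C7 are about equally far along at the transition state of the trifluoromethyl member. And how evenly do the bonds change in each member? The synchronicity at the transition state of the trifluoromethyl member, 0.99, is larger than that at the transition state of the methyl member, 0.85. Now turn to the overall progress and the ring carbons: the two members are about the same in the mean share of their change in bond order that the two forming bonds have made, the charge on C3 and the charge on C4, all at the transition state.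

Where does each step end? The reaction energy in electronic energy between the separate, relaxed molecules of the two sides at ωB97M-V/def2-TZVP//B3LYP-D3(BJ)/def2-SVP in the gas phase for the trifluoromethyl member, -46.4 kcal/mol, is lower than that for the methyl member, -39.0 kcal/mol.

Go back to the transition states, where the two carbons of the former triple bond remain. Begin with the carbon that bears the group. The charge on C5 at the transition state of the trifluoromethyl member, -0.09 e, is more negative than that at the transition state of the methyl member, 0.01 e. At the other end of that bond you meet C7: the charge on C7 at the transition state of the trifluoromethyl member, -0.18 e, is more positive than that at the transition state of the methyl member, -0.24 e. Does the charge on C7 go along with the barrier in this pair?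

In this pair the lower barrier in electronic energy above the separated molecules at ωB97M-V/def2-TZVP//B3LYP-D3(BJ)/def2-SVP in the gas phase goes with the less negative charge on C7 at the transition state.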